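What lay before the forecaster, and what did not? It saw the two reactants, `C/[N:6]=[NH+:7]\[N-:1]O` and `[H][H]`, the product `C[NH:6][NH:7][NH:1]O`, and the bonds that change. It saw no energy, no length and no bond order from any calculation.

What do the drawn structures say by themselves? In the first reactant three nitrogen atoms stand in a row. N1 bears the hydroxy group and a formal negative charge. N7 sits in the middle with one hydrogen and a formal positive charge. N6 bears the methyl group and is drawn with a double bond to N7. The second reactant is dihydrogen, Ha bonded to Hb. In the product Ha sits on N1 and Hb sits on N6, every bond in the nitrogen chain is drawn single, and the formal charges are gone. So N1-Ha forms, N6-Hb forms and Ha-Hb breaks. The reacting atoms N1, N7, N6, Hb and Ha make up a ring of five atoms at the transition state.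

How high did the forecaster think the barrier would be? The forecaster reasoned that dihydrogen has a very strong, nonpolar bond with poor overlap toward the two end nitrogens, and that this should cost energy whatever the driving force. It reasoned that a bent chain of three nitrogens would need little distortion to reach the hydrogen molecule. The hydroxy group on N1 was thought to make the chain somewhat more reactive. The forecaster concluded that these two points would keep the barrier down.

Which lengths did it picture for the two new bonds? The forecaster expected both to be long at the transition state. It reasoned that the methyl-bearing N6 should be the more basic end. The forecaster inferred that N6-Hb would be the slightly shorter of the two.

Where did it put the transition state between the two sides? The forecaster expected the product to lie well below the reactants, because two strong bonds from nitrogen to hydrogen would be made and the separation of charge would be lost. The forecaster argued that such a driving force and the long forming bonds should mean an early transition state.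

The RGD1 data set gives the saddle point and the energies: electronic energies at B3LYP-D3/TZVP in the gas phase, each side as the set optimised it, each molecule on its own. Ours, on the set's geometries, are the bond orders (Wiberg, IAO basis) and the IAO charges, at B3LYP-D3(BJ)/def2-SVP. The set assigned the saddle point to this reaction with a trained classifier, and it reports no path followed from it at a DFT level.

What does the five-membered ring look like at the saddle point? On the hydroxy-bearing side the optimised structure has N1-Ha at 1.61 Å at the transition state. For this distance, the forecast of 1.58 Å for N1-Ha is 0.03 Å shorter than the calculated value and counts as a hit.

And the methyl-bearing side? There the geometry shows N6-Hb at 1.51 Å. The forecast of 1.50 Å for N6-Hb is 0.01 Å shorter than the calculated value and counts as a hit. Setting the two new bonds side by side, N6-Hb at the transition state, 1.51 Å, is shorter than N1-Ha, 1.61 Å. Between the two hydrogens the saddle point has Ha-Hb at 0.93 Å at the transition state.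

How far has each bond changed, going by bond order? The Wiberg analysis yields N1-Ha with a bond order of 0.34, N6-Hb with a bond order of 0.37 and Ha-Hb with a bond order of 0.57. As shares of the change: N1-Ha has made 38% of its change in bond order, and N6-Hb has made 40% of its change in bond order. For the hydrogen molecule, Ha-Hb has made 43% of its change in bond order. The two forming bonds can be compared directly: N6-Hb and N1-Ha are about equally far along at the transition state. The same analysis returns a synchronicity of 0.96 at the transition state. Inside the chain it finds N1-N7 with a bond order of 1.25 at the transition state and N7-N6 with a bond order of 1.22.

What does that make of the transition state as a whole? The three forming and breaking bonds have made 40% of their change in bond order on average. On its position between the two sides, the blind forecast that the transition state would be early does not hold: the saddle point is central.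

How do the two sides stand in energy? The data set has a reaction energy that comes to -31.5 kcal/mol. The way back from the product meets a 76.8 kcal/mol reverse barrier above the product.

How high is the forward climb? The addition of dihydrogen faces a barrier of 45.3 kcal/mol above the separate reactants. Against that figure, the blind forecast of 24.0 kcal/mol for the barrier lies 21.3 kcal/mol under the calculated value.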